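Start with the groups at the reacting atoms, in the reaction as drawn: `COC(OC)[C@@:3]1(C)[CH2:9][O:7][C:2]1=O>>COC(OC)[C:3](C)=[CH2:9].O=[C:2]=[O:7]`. The step drawn here, read from left to right, is a loss of carbon dioxide from a beta-lactone ([2+2] cycloreversion to an alkene). What do you find on the left? The molecule is a beta-lactone, and its ring has four members: three carbons and one oxygen. C3 carries a methyl group and a dimethoxymethyl group, whose central carbon holds two methoxy groups, and C3 is drawn as a stereocentre. C9 is a methylene carbon joined to C3 and O7. C2 is the carbonyl carbon, joined to C3 and O7 and double-bonded to the carbonyl oxygen. And on the right? You now have two separate molecules. One is the alkene `[CH2:9]=[C:3](C)C(OC)OC`, whose methylene end is C9. The other is carbon dioxide, `O=[C:2]=[O:7]`, made of C2, O7 and the carbonyl oxygen. Which bonds are gone? Two bonds break: C3-C2 and C9-O7. Which bonds are new? Two atom pairs that are already bonded on the left gain a second bond. C3-C9 rises to a double bond. O7-C2 rises to a double bond. C3 has three neighbours in the alkene, and its stereocentre is gone. All energies are electronic energies in the gas phase; the two levels differ in how the energy is computed, not in the structures: the geometries are those of B3LYP-D3(BJ)/def2-SVP; a reaction energy is the difference between the separate, relaxed molecules of the two sides. For this step the calculation gives a reaction energy of -13.6 kcal/mol at B3LYP/def2-SVP and of -9.6 kcal/mol at B3LYP-D3(BJ)/def2-SVP: a shift of +4.0 kcal/mol. In this class, with 172 steps counted, the median shift is +4.2 kcal/mol, with eight of ten between +3.4 kcal/mol and +4.8 kcal/mol; this step, one of those counted, lies inside that span. Given a further step of the class, add 4.2 kcal/mol to its reaction energy at B3LYP/def2-SVP to estimate the one at B3LYP-D3(BJ)/def2-SVP, with a margin of 0.8 kcal/mol, that span's farthest reach from its median; what the margin covers is the shift's spread among the counted steps, not the error of either level. On this step: -13.6 kcal/mol plus 4.2 kcal/mol gives -9.4 kcal/mol, against -9.6 kcal/mol at B3LYP-D3(BJ)/def2-SVP; the two values lie 0.2 kcal/mol apart, inside the margin.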